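The forecaster could see the drawn structures and the bonds that change, and it could see no number from the calculation. The step as drawn is `[CH:5]#[N+:7][S-:2].CS[CH:6]=[CH2:9]>>CS[C@H:6]1[CH:5]=[N:7][S:2][CH2:9]1`. The step drawn here, read from left to right, is a 1,3-dipolar cycloaddition of a nitrile sulfide to an alkene. Partner A is `[CH:5]#[N+:7][S-:2]`, which bears S2, C5 and N7, and partner B is `[CH2:9]=[CH:6]SC`, which bears C6 and C9.

In partner A, C5 is triple-bonded to N7, and N7 is joined to S2, with a formal plus on N7 and a formal minus on S2. In partner B, C6 carries the methylthio group and is double-bonded to the end carbon, C9. Reading across the arrow, C5-C6 forms and S2-C9 forms, so the two ends of partner A close onto the two carbons of partner B. C6-C9 drops to a single bond, and the triple bond C5-N7 becomes a double bond. The product is a five-membered ring.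

The forecaster reasoned that a nitrile sulfide was a high-energy, weakly bound dipole and should be intrinsically reactive. It reasoned that nothing was lost in the step, so the barrier should reflect only the cost of distorting both partners and the pairing of their frontier orbitals. The forecaster expected the methylthio group on C6 to make the alkene electron rich. It expected C9 to carry the larger share of the highest occupied orbital. It expected the dipole to be electrophilic at C5 and nucleophilic at S2. The forecaster judged that the electrophilic C5 would engage the less nucleophilic end of the alkene. That mismatch should raise the barrier a little. The forecaster expected the sulfur end to bond at long range because of the larger radius of sulfur. It expected the forming S2-C9 distance to sit well above the forming C5-C6 distance. The forecaster reasoned that two new sigma bonds at the expense of two pi bonds should make the step strongly exothermic. It reasoned that the transition state should therefore come early. Both partners should then be only slightly changed in shape at that point.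

Now the energies. Barriers are counted from the complex of the two partners; unless something else is named they are given in electronic energy, in the gas phase, at ωB97M-V/def2-TZVP//B3LYP-D3(BJ)/def2-SVP. For the step as drawn, the calculation gives a 16.1 kcal/mol barrier in electronic energy above the complex of the two partners at ωB97M-V/def2-TZVP//B3LYP-D3(BJ)/def2-SVP in the gas phase. The blind forecast of 12.0 kcal/mol for the barrier in electronic energy above the complex of the two partners at ωB97M-V/def2-TZVP//B3LYP-D3(BJ)/def2-SVP in the gas phase came out 4.1 kcal/mol too low. Over the whole step the path ends with a -47.0 kcal/mol reaction energy in electronic energy between the minima at the two ends of the path at ωB97M-V/def2-TZVP//B3LYP-D3(BJ)/def2-SVP in the gas phase.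

Next comes the geometry of the carbon-carbon link. The optimised structures show C5-C6 measuring 1.51 Å at the product end of the path and C5-C6 measuring 2.19 Å at the transition state. The forecast of 2.25 Å for C5-C6 came out 0.06 Å too long, which counts as a hit. Turning to the sulfur end of the ring, the geometry gives S2-C9 measuring 1.85 Å at the product end of the path and S2-C9 measuring 2.77 Å at the transition state. The forecast of 2.60 Å for S2-C9 came out 0.17 Å too short.

The charges are IAO charges and the bond orders are of Wiberg's kind, in the IAO basis, at B3LYP-D3(BJ)/def2-SVP. How far have the bonds come at the saddle point? The structure carries C5-C6 with a bond order of 0.31 at the transition state beside S2-C9 with a bond order of 0.27. On the two old bonds it shows C5-N7 with a bond order of 2.22 and C6-C9 with a bond order of 1.62. At the sulfur atom the calculation has a charge of -0.10 e on S2 at the reactant end of the path and a charge of 0.01 e on S2 at the transition state. The carbon it is reaching for shows a charge of -0.32 e on C9 at the reactant end of the path and a charge of -0.29 e on C9 at the transition state. Counted by molecule, the structure holds a net charge of -0.02 e on partner A at the transition state and a net charge of 0.02 e on partner B at the transition state.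

Along the path the bonds change in one stage. At the transition state, C5-C6 and S2-C9 are about equally far along, with a synchronicity of 0.94 at the transition state. C5-C6 stands at 31% of its change in bond order at the transition state, and S2-C9 stands at 27% of its change in bond order. The two forming bonds have made 29% of their change in bond order on average. On where the saddle point sits along the path, the blind forecast that the transition state would be early holds: this is an early transition state.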